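`[H]/N=[CH:8]/[N:5](N)[CH:1]=O`

How far apart do the two barriers of a step like this one lie, and what margin do I keep on a further step?

Begin with the ring of four atoms, C1, H8, C8 and N5, that the reacting atoms form at the saddle point of this step: `[H]/N=[CH:8]/[N:5](N)[CH:1]=O>>O=[CH2:1].N=[C:8]=[N:5]N`. In this step, as in every member of its class, a carbon-hydrogen bond forms, a carbon-hydrogen bond breaks, a carbon-nitrogen bond breaks and a carbon-nitrogen single bond becomes a double bond; the members are steps that start from one molecule, all from two public data sets and recomputed here. The class takes in which changing bonds share an atom and leaves out all else in a structure; in size the members go up to 10 non-hydrogen atoms.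

Let us read the reactant atom by atom. It is a single molecule built around N5, a nitrogen with three neighbours: C1, C8 and the nitrogen of an amino group. C1 is a formyl carbon, bearing one hydrogen of its own and a double bond to oxygen. C8 is an imine carbon, bearing H8 and a double bond to a nitrogen that carries one hydrogen.

Now the changes between these atoms. C8-H8 breaks and C1-H8 forms, and H8 changes carbons. N5-C1 breaks, which parts the formyl carbon from N5, and N5-C8 rises to a double bond. Two molecules result. One is formaldehyde, `[CH2:1]=O`, in which C1 now bears the former H8 beside its own hydrogen. The other is a carbodiimide, `N=[C:8]=[N:5]N`, in which C8 bears no hydrogen and has a double bond to each of its two nitrogens.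

Measured from the minimum at the reactant end of the path, the two barriers share one level, B3LYP-D3(BJ)/def2-SVP, which also gave geometries and harmonic frequencies; the gas counts as ideal, 1 atm, 298.15 K; in this class one molecule passes through the saddle point. The Gibbs free energy of activation is the electronic barrier plus the changes in zero-point energy and thermal enthalpy, plus the entropy term, which is minus the temperature times the change in entropy. In free energy the barrier of this step reads 74.9 kcal/mol, in electronic energy 80.0 kcal/mol: they differ by the correction, -5.1 kcal/mol. A lone molecule gives up neither its translation nor much of its rotation on the way up, so the entropy term stays small: -0.5 kcal/mol. The class is counted over 83 steps: their median correction is -3.5 kcal/mol, and four in five of them fall between -5.1 kcal/mol and -2.4 kcal/mol; the step told here lies at the lower end of that range. On a further step of the class take 3.5 kcal/mol off the electronic barrier and keep a margin of 1.6 kcal/mol: that held in at least four of five counted steps. For this step the median correction gives 76.5 kcal/mol, the computed barrier 74.9 kcal/mol: a gap of 1.6 kcal/mol, inside the margin.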